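`[CH:4]#[N+:2][O-:7].C1C[C:3](=[O:6])C1`

What happens to C4-O6, O7-C3, C4-N2 and O6-C3 in `[CH:4]#[N+:2][O-:7].C1C[C:3](=[O:6])C1>>C1C[C:3]2(C1)[O:7][N:2]=[CH:4][O:6]2`?

As drawn, from left to right, this step is a 1,3-dipolar cycloaddition of a nitrile oxide to a carbonyl group.

C4-O6 and O7-C3 are the two new bonds, and each joins one molecule to the other. O6-C3, the carbonyl double bond, drops to a single bond. C4-N2, a triple bond on the left, stands as a double bond on the right. No pair of atoms bonded on the left is parted on the right.

The nitrile oxide `[CH:4]#[N+:2][O-:7]` is the parent of its kind, with one hydrogen on C4, a formal positive charge on N2 and a formal negative charge on O7. The ketone `[O:6]=[C:3]1CCC1` is cyclobutanone, whose four-membered ring holds the carbonyl carbon C3. The product `[CH:4]1=[N:2][O:7][C:3]2(CCC2)[O:6]1` is one molecule with no formal charges. Its new five-membered ring runs through C3, O7, N2, C4 and O6. C3, a carbonyl carbon on the left, is a spiro centre on the right, shared by the new ring and the four-membered ring.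

For both reaction energies the reactant side's energy is taken off the product side's: a difference between the separate, relaxed molecules of the two sides; throughout this class two molecules become one; a single level serves throughout, B3LYP-D3(BJ)/def2-SVP in the gas phase, for geometries and harmonic frequencies too; free energies are for ideal gases at 298.15 K, each species at 1 atm; the entropy term of a correction is minus that temperature times the change of entropy, so a loss of entropy gives it a plus sign. This step has an electronic reaction energy of -30.9 kcal/mol; in free energy it stands at -13.8 kcal/mol: a correction of +17.1 kcal/mol. By itself the entropy term is +13.7 kcal/mol: of two molecules' translation and rotation only one molecule's is left in the product; zero-point energy and thermal enthalpy make up the other +3.4 kcal/mol of the correction. Whatever the class, over 30,148 computed steps in which two molecules become one, the largest with 28 non-hydrogen atoms, +18.1 kcal/mol is the median correction, and from +16.0 kcal/mol to +19.8 kcal/mol lie four in five; so the rule by the count of molecules reads, for a step of no known class: its electronic reaction energy plus 18.1 kcal/mol, with 2.1 kcal/mol as the margin. That margin comes from the classes counted, most of them cycloadditions, and does not hold for every class: many steps that join two molecules add only about 15 kcal/mol. In this class by itself 75 steps are counted: a median correction of +17.4 kcal/mol, with four in five from +16.2 kcal/mol to +18.4 kcal/mol; this step's own correction lies inside that range. Knowing the class sharpens the estimate: add 17.4 kcal/mol to the electronic reaction energy of a further step to reach the one in free energy, margin 1.2 kcal/mol, and at least four in five of the counted corrections lie that near the median; a margin here is on the correction alone, not on the reaction energy's own accuracy. For this step the estimate by the count of molecules is -12.8 kcal/mol, the computed value -13.8 kcal/mol: 1.0 kcal/mol away, inside the count's margin of 2.1 kcal/mol. With the class known, -30.9 kcal/mol plus 17.4 kcal/mol comes to -13.5 kcal/mol, which leaves 0.3 kcal/mol to the computed -13.8 kcal/mol, inside the class's margin of 1.2 kcal/mol; the nearer estimate is the class's.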